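The bonds to be made and broken are read off `Clc1ccc(C[C:4]#[CH:1])cc1.C[B:9](Cl)[Cl:5]>>C[B:9](Cl)/[CH:1]=[C:4](/Cc1ccc(Cl)cc1)[Cl:5]`: C1-B9 forms, C4-Cl5 forms, and B9-Cl5 breaks. C1-C4 is drawn triple on the left and double on the right. As drawn, from left to right, this step is a haloboration of an alkyne, boron and the halogen adding to one side over four centres.

What has to be known before any figure can be called the barrier of this step? Which kind of energy is meant? From which starting point is it counted? Where does the step end up? A number with none of this attached says nothing. Unless something else is named, an energy here is an electronic energy at ωB97M-V/def2-TZVP on geometries from B3LYP-D3(BJ)/def2-SVP in the gas phase and a barrier is counted from the separated molecules. On that convention the saddle point carries a barrier of 13.7 kcal/mol at ωB97M-V/def2-TZVP//B3LYP-D3(BJ)/def2-SVP in the gas phase, in electronic energy, above the separated molecules.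

That is one barrier for one convention. What do the zero-point vibrations do to it? With them included the calculation arrives at a barrier of 14.5 kcal/mol at ωB97M-V/def2-TZVP//B3LYP-D3(BJ)/def2-SVP in the gas phase, in electronic energy with zero-point energy, above the separated molecules. The barrier, counted from the separated molecules, moves by 0.8 kcal/mol when electronic energy with zero-point energy takes the place of electronic energy at B3LYP-D3(BJ)/def2-SVP in the gas phase: the two values count as about the same. Does the thermal correction to enthalpy change the picture? The figure now reads as a barrier of 14.1 kcal/mol at ωB97M-V/def2-TZVP//B3LYP-D3(BJ)/def2-SVP in the gas phase, in enthalpy, above the separated molecules. The barrier, counted from the separated molecules, moves by 0.4 kcal/mol when enthalpy takes the place of electronic energy at B3LYP-D3(BJ)/def2-SVP in the gas phase: the two values count as about the same.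

Free energy is the next kind to test. Here the saddle point stands at a barrier of 27.6 kcal/mol at ωB97M-V/def2-TZVP//B3LYP-D3(BJ)/def2-SVP in the gas phase, in free energy (harmonic, 1 atm), above the separated molecules. The barrier, counted from the separated molecules, rises by 13.9 kcal/mol when free energy (harmonic, 1 atm) takes the place of electronic energy at B3LYP-D3(BJ)/def2-SVP in the gas phase. Does the treatment of the low modes matter as well? The answer comes as a barrier of 28.6 kcal/mol at ωB97M-V/def2-TZVP//B3LYP-D3(BJ)/def2-SVP in the gas phase, in free energy (low modes after Grimme, 1 atm), above the separated molecules.

One choice remains open within free energy. The standard state of a free energy for dissolved molecules is the fixed reference concentration to which every species is referred. On that reference the harmonic treatment comes to a barrier of 25.7 kcal/mol at ωB97M-V/def2-TZVP//B3LYP-D3(BJ)/def2-SVP in the gas phase, in free energy (harmonic, 1 M), above the separated molecules. The Grimme treatment comes to a barrier of 26.7 kcal/mol at ωB97M-V/def2-TZVP//B3LYP-D3(BJ)/def2-SVP in the gas phase, in free energy (low modes after Grimme, 1 M), above the separated molecules.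

All of these start from molecules infinitely apart, and that start needs questioning too. The two molecules can also meet and form a complex, and the count can begin there. That second zero carries a barrier of 18.8 kcal/mol at ωB97M-V/def2-TZVP//B3LYP-D3(BJ)/def2-SVP in the gas phase, in electronic energy, above the complex of the two partners. Its counterpart is a barrier of 20.4 kcal/mol at ωB97M-V/def2-TZVP//B3LYP-D3(BJ)/def2-SVP in the gas phase, in free energy (low modes after Grimme, 1 atm), above the complex of the two partners. How far apart do the two zeros lie? Counted from the complex of the two partners the barrier in electronic energy at B3LYP-D3(BJ)/def2-SVP in the gas phase is 7.2 kcal/mol higher than counted from the separated molecules. The depth of the complex is no sharp number here: in a double-zeta basis close partners borrow each other's basis functions, and that lowers both the complex and the transition state by a few kcal/mol against the separated molecules.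

One question is left: where does the step lead? The product is `CB(Cl)/C=C(\Cl)Cc1ccc(Cl)cc1`. The step has a reaction energy of -14.7 kcal/mol at B3LYP-D3(BJ)/def2-SVP in the gas phase, in electronic energy, between the minima at the two ends of the path. It also has a reaction energy of -13.3 kcal/mol at ωB97M-V/def2-TZVP//B3LYP-D3(BJ)/def2-SVP in the gas phase, in electronic energy, between the minima at the two ends of the path.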